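Which bonds change, and between which labelled atoms, in the step `CC(C)(C)/[C:7](=[N:4]\C)[N:9]=[N+:6]=[N-:3]>>CC(C)(C)[c:7]1[n:4](C)[n:3][n:6][n:9]1`?

As drawn, from left to right, this step is an azide-tetrazole ring closure.

In the reactant `C/[N:4]=[C:7](/[N:9]=[N+:6]=[N-:3])C(C)(C)C`, C7 carries a tert-butyl group and is bonded to N9, the inner nitrogen of the azide chain. C7 is also joined by a double bond to N4, which carries a methyl group. The chain runs from N9 through N6, which has the formal positive charge, to the terminal N3, which has the formal negative charge. N4 and N3 are the two ends of this open chain, with C7, N9 and N6 between them.

The product `C[n:4]1[n:3][n:6][n:9][c:7]1C(C)(C)C` is a tetrazole, a five-membered ring of C7, N4, N3, N6 and N9, and it has no formal charges. Its methyl and tert-butyl groups stand on adjacent ring atoms. One bond forms: N4-N3 closes the ring. No bond breaks, and the two molecules are isomers. In the ring written with localised bonds, N4-C7 and N9-N6 drop to single bonds and C7-N9 rises to a double bond.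

One level serves throughout, B3LYP-D3(BJ)/def2-SVP, and the energies are electronic; the geometries are those optimised in the gas phase, and a solvent model enters by single-point energies on them; barriers are heights above the reactant at its lowest located minimum.

In the gas phase this step's barrier is 11.7 kcal/mol; in a conductor-like polarizable continuum model of toluene it is 11.3 kcal/mol; the shift with the change of medium is -0.4 kcal/mol.

With 414 steps of this class counted, eight of ten shifts lie from -0.9 kcal/mol to -0.2 kcal/mol, around a median of -0.6 kcal/mol; this step belongs to those counted and lies within that span.

Turning to a further step of this class, the estimate of the barrier in the conductor-like model of toluene is the value in the gas phase less 0.6 kcal/mol, the margin being 0.4 kcal/mol (so far does the span reach from its median); no error of a continuum model is in that margin, only the spread of the shift; at 0.4 kcal/mol the margin is over half of the median's 0.6 kcal/mol: the rule says which way the barrier shifts rather than how far.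

Taking this step as the case, 11.7 kcal/mol less 0.6 kcal/mol is 11.1 kcal/mol, beside 11.3 kcal/mol computed in the conductor-like model of toluene, so that 0.2 kcal/mol lies between the two, inside the margin; the barrier in the gas phase, left as it is, lies 0.4 kcal/mol from the value computed in the conductor-like model of toluene.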